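Which groups sit on and next to the reacting atoms of `C[C:2](=[O:4])[C:9](Oc1ccccc1)=[C:1](C)[CH3:5]`? C2 is a carbonyl carbon: it carries O4 by a double bond, a methyl group and C9. C9 carries a phenoxy group through its oxygen and is joined to C1 by a double bond. C1 carries two methyl groups. One of these is C5, and H5 is one of its three hydrogens. O4 bears no hydrogen.

Where does the reaction lead? As drawn, it is `C[C:2](=[O:4])[C:9](Oc1ccccc1)=[C:1](C)[CH3:5]>>C/[C:2]([OH:4])=[C:9](\Oc1ccccc1)[C:1](C)=[CH2:5]`.

As drawn, from left to right, this step is a [1,5] sigmatropic shift of hydrogen from a methyl group, cis to the carbonyl group, to the oxygen of an enone or enal, giving a dienol.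

Which bonds change, and between which atoms? H5 changes its partner: the H5-C5 bond breaks and the H5-O4 bond forms. The atoms between these two ends make a chain, C5, C1, C9, C2, O4, and each link of it changes. C5-C1 rises to a double bond. C1-C9 drops to a single bond. C9-C2 rises to a double bond. C2-O4 drops to a single bond.

What is new in the product, `[CH2:5]=[C:1](C)/[C:9](Oc1ccccc1)=[C:2](/C)[OH:4]`? O4 is now a hydroxyl oxygen on C2, and C5 is a methylene end on C1. The double bonds C5-C1 and C9-C2 are joined through C1-C9, which makes the dienol.

Harmonic frequencies, geometries and energies all come from B3LYP-D3(BJ)/def2-SVP; an ideal gas, 1 atm, 298.15 K; both barriers are heights above the reactant at its lowest located minimum; throughout this class one molecule passes through the saddle point.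

Zero-point energy, thermal enthalpy and entropy all change on the way up; the first two changes, and minus the temperature times the third, make the electronic barrier a free energy of activation.

A barrier of 27.5 kcal/mol in free energy stands beside this step's electronic barrier of 29.2 kcal/mol: the correction is -1.7 kcal/mol.

A median correction of -1.6 kcal/mol comes from 225 counted steps of the class; the range -2.0 kcal/mol to -1.2 kcal/mol covers four of five; the step told here lies inside that range.

Taking 1.6 kcal/mol off the electronic barrier of each of these steps gave the one in free energy to within 0.4 kcal/mol in at least four cases in five: the margin to keep.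

On this step the rule predicts 27.6 kcal/mol, the calculation finds 27.5 kcal/mol, 0.1 kcal/mol away, inside the margin.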